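Notes to self on one swapped group in a ring closure. As drawn, the difluoromethyl case runs `Br[C:3]([CH:7]=[CH2:8])=[CH2:9].FC(F)[CH:2]=[O:1]>>FC(F)[C@@H:2]1[CH2:8][CH:7]=[C:3](Br)[CH2:9][O:1]1`. The diene is `[CH2:8]=[CH:7][C:3](=[CH2:9])Br`: bromine sits on C3, C7 is its neighbour, and the two open ends are the methylene carbons C8 and C9. The aldehyde is `[O:1]=[CH:2]C(F)F`, where C2 carries the carbonyl oxygen O1 and the difluoromethyl group. The other member swaps that group for oxazol-2-yl: the aldehyde becomes `O=Cc1ncco1` and the product becomes `BrC1=CC[C@@H](c2ncco2)OC1`. The diene stays as it is.

The varied group therefore stands directly on C2, an atom that receives a new bond, and one atom away from O1, which receives the other. Two bonds form, C8-C2 and C9-O1, and the product holds a six-membered ring. On the way, C2-O1 drops to a single bond, C8-C7 and C3-C9 drop to single bonds, and C7-C3 rises to a double bond.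

From the structures one would expect the group on C2 to set the barrier. The forecaster reasoned that the difluoromethyl group would pull density from C2 and O1 through the sigma bonds. It reasoned that nothing would be lost at this group as C2 became tetrahedral. The forecaster expected the oxazol-2-yl ring to withdraw density by conjugation with the carbonyl. That conjugation should stabilise the separated aldehyde, and part of it should be lost as C2 pyramidalises. The forecaster judged that this stabilisation would outweigh the extra acceptor character of the ring. The forecaster concluded that the difluoromethyl member would have the lower barrier, and it guessed how wide the gap would be.

Energies now: unless something else is named, an energy here is an electronic energy at ωB97M-V/def2-TZVP on geometries from B3LYP-D3(BJ)/def2-SVP in the gas phase and a barrier is counted from the separated molecules. Each member's transition state is the exo one; the endo paths are not compared here. The blind forecast that the difluoromethyl member would have the lower barrier holds: the barrier in electronic energy above the separated molecules at ωB97M-V/def2-TZVP//B3LYP-D3(BJ)/def2-SVP in the gas phase for the oxazol-2-yl member, 25.5 kcal/mol, is higher than that for the difluoromethyl member, 21.3 kcal/mol. As for the spacing of the two barriers, the blind forecast of 3.0 kcal/mol for the gap by which the difluoromethyl member would lie below the other, both barriers taken in electronic energy above the separated molecules at ωB97M-V/def2-TZVP//B3LYP-D3(BJ)/def2-SVP in the gas phase, came out 1.2 kcal/mol too small, which counts as a hit. In the calculation, taken from the difluoromethyl member across to the other, the barrier in electronic energy above the separated molecules at ωB97M-V/def2-TZVP//B3LYP-D3(BJ)/def2-SVP in the gas phase of the oxazol-2-yl member lies 4.2 kcal/mol above that of the difluoromethyl member.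

Now the two transition states. By bond order is meant the Wiberg bond order in the IAO basis, by charge the IAO charge, at B3LYP-D3(BJ)/def2-SVP. The varied group stands on C2, and the new bond at that carbon is C8-C2. The share of its change in bond order that C8-C2 has made at the transition state of the oxazol-2-yl member, 37%, is smaller than that at the transition state of the difluoromethyl member, 44%. The other new bond is C9-O1, closing on the oxygen of the same carbonyl. The share of its change in bond order that C9-O1 has made at the transition state of the oxazol-2-yl member, 46%, is larger than that at the transition state of the difluoromethyl member, 35%. At the oxygen end of that bond, the charge on O1 at the transition state of the oxazol-2-yl member, -0.38 e, is more positive than that at the transition state of the difluoromethyl member, -0.42 e. The charge on C9 at the transition state of the difluoromethyl member, -0.14 e, is more negative than that at the transition state of the oxazol-2-yl member, -0.11 e. For the atoms of C8-C2, the two members are about the same in the charge on C8 and the charge on C2, all at the transition state.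

Place on the path, member by member: the transition state of the difluoromethyl member is early, while the transition state of the oxazol-2-yl member is central. At the far end of the step, the reaction energy in electronic energy between the separate, relaxed molecules of the two sides at ωB97M-V/def2-TZVP//B3LYP-D3(BJ)/def2-SVP in the gas phase for the oxazol-2-yl member, -29.2 kcal/mol, is higher than that for the difluoromethyl member, -34.6 kcal/mol.

Does the share of change in C9-O1 go along with the barrier here?

In this pair the lower barrier in electronic energy above the separated molecules at ωB97M-V/def2-TZVP//B3LYP-D3(BJ)/def2-SVP in the gas phase goes with the smaller share of its change in bond order that C9-O1 has made at the transition state.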